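`CC(=O)[C:9](/[CH:6]=[CH:7]\[CH:4]=[CH:2]\C)=[C:1]=O`

How close do C1 and C2 stand at the top of this path? The step as drawn is `CC(=O)[C:9](/[CH:6]=[CH:7]\[CH:4]=[CH:2]\C)=[C:1]=O>>CC(=O)[C:9]1=[CH:6][CH:7]=[CH:4][C@@H:2](C)[C:1]1=O`. The step drawn here, read from left to right, is a six-electron ring closure of a dienylketene to a cyclohexa-2,4-dienone.

Read the left side from C9. This carbon holds three groups: the acetyl group, the ketene carbon C1 with its oxygen, and the chain that runs through C6, C7 and C4 to C2. C2 is the other end of that chain, and it carries a hydrogen and a methyl group. On the right, C1-C2 forms and closes a six-membered ring of C1, C9, C6, C7, C4 and C2; no bond breaks as drawn. The acetyl group stays on C9, now next to a ring carbonyl at C1, and C2 has become a stereocentre bearing the methyl group.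

The drawing also redistributes the chain's multiple bonds. What does the forming bond look like at the saddle point, and how does the rest of the chain stand there? The optimised saddle point has a C1-C2 distance of 2.18 Å at the transition state, set against a C1-C2 distance of 1.54 Å at the product end of the path.

The charges are IAO charges and the bond orders are of Wiberg's kind, in the IAO basis, at B3LYP-D3(BJ)/def2-SVP. C1-C2 has covered 30% of the way to its product bond order at the transition state, with a C1-C2 bond order of 0.30. How far have the neighbouring bonds moved? For C9-C6 and C7-C4, drawn single on the left, the calculation finds a C9-C6 bond order of 1.21 and a C7-C4 bond order of 1.26. For C1-C9, C6-C7 and C4-C2, drawn double on the left, the same structure has a C1-C9 bond order of 1.39, a C6-C7 bond order of 1.60 and a C4-C2 bond order of 1.54.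

Do the two ends of the new bond exchange charge on the way up? The ketene end sets C1 with a charge of 0.45 e at the reactant end of the path beside C1 with a charge of 0.38 e at the transition state. The methyl-bearing end sets C2 with a charge of -0.12 e at the reactant end of the path beside C2 with a charge of -0.15 e at the transition state.

Where does this structure lie between reactant and product, and does anything interrupt the route? In this case the saddle point is early, and the path has a single stage.

How high is the climb, and where does the step end? From here on, energies are given in free energy (harmonic, 1 M) at ωB97M-V/def2-TZVP//B3LYP-D3(BJ)/def2-SVP in the gas phase, unless something else is named, and a barrier is counted from the reactant at its lowest located minimum. The ring closure has a barrier of 13.7 kcal/mol in free energy (harmonic, 1 M) above the reactant at its lowest located minimum at ωB97M-V/def2-TZVP//B3LYP-D3(BJ)/def2-SVP in the gas phase. For the whole step, the calculation gives a reaction energy of -18.0 kcal/mol in free energy (harmonic, 1 M) between the separate, relaxed molecules of the two sides at ωB97M-V/def2-TZVP//B3LYP-D3(BJ)/def2-SVP in the gas phase.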